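Which bonds change in the step `CC(C)(O)[N:8](C)[O:6][CH3:5]>>CC(C)(O)[N+:8](C)([O-:6])[CH3:5]`, and what barrier does the calculation find for it? The steps of one class all share one pattern of changing bonds between the same elements; in this step a carbon-nitrogen bond forms and a carbon-oxygen bond breaks; the members are steps that start from one molecule, taken from two public data sets and computed anew. The class takes in which changing bonds share an atom and leaves out all else in a structure; in size the members go up to 10 non-hydrogen atoms. As drawn, N8 carries three groups: a methyl group, the oxygen O6, and a carbon that bears two methyl groups and a hydroxyl group. O6 links N8 to the methyl carbon C5, and C5 has three hydrogens and no other neighbour. The reactant is an open chain of eight non-hydrogen atoms, with N8 and O6 directly bonded and C5 one atom away from N8 across O6. N8 is a neutral nitrogen with three single bonds, and O6 a neutral oxygen with two. The step takes place within this one molecule, and among the carbons its changes concern C5 alone: C5-O6 breaks and C5-N8 forms. The atom that the two changing bonds share is C5, and their other ends, O6 and N8, are neighbours in the chain. In the product N8 bears four single bonds, three of them to carbon, among them the new bond to C5, and a formal positive charge; O6 is left bonded to N8 alone and bears a formal negative charge. Measured from the minimum at the reactant end of the path, the two barriers share one level, B3LYP-D3(BJ)/def2-SVP in the gas phase, which also gave geometries and harmonic frequencies; in this class one molecule passes through the saddle point. To the electronic barrier is added the change in zero-point energy, the energy that a molecule's vibrations keep even at absolute zero. In electronic energy the barrier is 74.6 kcal/mol, with zero-point energy 72.9 kcal/mol: this step's correction comes to -1.7 kcal/mol. Among 111 steps of this class the correction runs from -2.2 kcal/mol to -1.4 kcal/mol in four cases of five, with -1.9 kcal/mol as its median; the step told here lies inside that range. On a further step of the class take 1.9 kcal/mol off the electronic barrier and keep a margin of 0.5 kcal/mol: that held in at least four of five counted steps. Here: 74.6 kcal/mol less 1.9 kcal/mol leaves 72.7 kcal/mol, against 72.9 kcal/mol computed: 0.2 kcal/mol apart, inside the margin.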